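Put yourself in the forecaster's chair, with nothing on the desk but this step: `Br[c:1]1o[cH:7][cH:5][cH:4]1.FC(F)[CH:6]=[O:9]>>FC(F)[C@@H:6]1[C@H:7]2O[C@:1](Br)([CH:4]=[CH:5]2)[O:9]1`. The first thing the forecaster thought was that the five-membered ring would make a reluctant diene, since it would have to give up the stabilization of the ring. The step drawn here, read from left to right, is a hetero-Diels-Alder reaction of a diene with a heterodienophile. Partner A is `Br[c:1]1[cH:4][cH:5][cH:7]o1`, which bears C1, C4, C5 and C7, and partner B is `[O:9]=[CH:6]C(F)F`, which bears C6 and O9.

Let us read the drawing before anything else. Partner A is a five-membered ring with one oxygen, and you walk round it from C1 through C4 and C5 to C7 and back through that oxygen. C1 carries the bromine, and C7 carries a hydrogen. Partner B has C6 doubly bonded to O9, and C6 also carries the difluoromethyl group. What must happen? Two bonds form: C7-C6 and C1-O9. The ring oxygen then stays as a bridge between C1 and C7. In the drawn product C5-C4 rises to a double bond, C7-C5 and C4-C1 drop to single bonds, and C6-O9 drops to a single bond.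

Now follow the forecaster's reasoning. The forecaster reasoned that the bridged product would lie hardly below the reactants, and that this would push the barrier up. What about the two new bonds? The forecaster argued that the difluoromethyl group should make C6 a good electrophile for C7, so C7-C6 should form first and be advanced at the transition state. It expected positive character to build at C1, and it thought that the ring oxygen and the bromine would stabilize that charge. A long C1-O9 should then be tolerated, with O9 closing only late. The forecaster concluded that one advanced bond and one long bond would make a central transition state.

Now to the calculation, and the climb comes first. What follows is electronic energy at ωB97M-V/def2-TZVP on geometries from B3LYP-D3(BJ)/def2-SVP in the gas phase, with each barrier counted from the separated molecules, wherever nothing else is named. How high is the saddle point? One value is a 15.4 kcal/mol barrier in electronic energy above the separated molecules at B3LYP-D3(BJ)/def2-SVP in the gas phase. The value that carries the comparison is a 17.4 kcal/mol barrier in electronic energy above the separated molecules at ωB97M-V/def2-TZVP//B3LYP-D3(BJ)/def2-SVP in the gas phase. The blind forecast of 22.0 kcal/mol for the barrier in electronic energy above the separated molecules at ωB97M-V/def2-TZVP//B3LYP-D3(BJ)/def2-SVP in the gas phase proved 4.6 kcal/mol too high. The step as a whole carries a -5.4 kcal/mol reaction energy in electronic energy between the separate, relaxed molecules of the two sides at ωB97M-V/def2-TZVP//B3LYP-D3(BJ)/def2-SVP in the gas phase.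

What goes into the climb? Pull the two partners apart at the saddle point and look at each alone. The electronic distortion energy of partner A at B3LYP-D3(BJ)/def2-SVP in the gas phase, 27.9 kcal/mol, is larger than that of partner B, 19.8 kcal/mol. Set against those costs stands an electronic interaction energy of -32.2 kcal/mol between the two distorted partners at the transition state at B3LYP-D3(BJ)/def2-SVP in the gas phase. How do the frontier orbitals face each other? Partner A offers the HOMO of partner A at -6.3 eV at B3LYP-D3(BJ)/def2-SVP and the LUMO of partner A at -0.1 eV at B3LYP-D3(BJ)/def2-SVP. Partner B offers the HOMO of partner B at -7.9 eV at B3LYP-D3(BJ)/def2-SVP and the LUMO of partner B at -1.9 eV at B3LYP-D3(BJ)/def2-SVP. The gap from the HOMO of partner B to the LUMO of partner A at B3LYP-D3(BJ)/def2-SVP, 7.8 eV, is larger than the gap from the HOMO of partner A to the LUMO of partner B at B3LYP-D3(BJ)/def2-SVP, 4.4 eV.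

Now look at the geometry of the saddle point, one new bond at a time. The optimised structure has C7-C6 at 1.82 Å at the transition state. The forecast of 2.02 Å for C7-C6 proved 0.20 Å too long. For the carbon-oxygen bond you read C1-O9 at 2.06 Å. The forecast of 2.45 Å for C1-O9 proved 0.39 Å too long. For comparison, take C7-C6 at 1.57 Å at the product end of the path and C1-O9 at 1.44 Å.

How far have the bonds come? Bond orders are Wiberg bond orders in the IAO basis and charges are IAO charges, at B3LYP-D3(BJ)/def2-SVP. Here the bond order of C7-C6 at the transition state, 0.61, is larger than that of C1-O9, 0.33. C7-C6 has made 65% of its change in bond order at the transition state, and C1-O9 has made 35% of its change in bond order. Around the old ring you find C5-C4 with a bond order of 1.62, C7-C5 with a bond order of 1.18 and C4-C1 with a bond order of 1.22. The aldehyde side has C6-O9 with a bond order of 1.34. On average the two forming bonds stand at 50% of their change in bond order, and the structure has a synchronicity of 0.71 at the transition state. The blind forecast that the transition state would be central holds: this is a central transition state.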